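The bonds to be made and broken are named by the atom labels in `[CH2:7]=[NH+:3][CH2-:5].CC(C)(C)O[C:6](C)=[CH2:2]>>CC(C)(C)O[C@@:6]1(C)[CH2:5][NH:3][CH2:7][CH2:2]1`. The step drawn here, read from left to right, is a 1,3-dipolar cycloaddition of an azomethine ylide to an alkene. Two bonds form, C7-C2 and C5-C6, and no bond on the drawing breaks outright. C7-N3 drops to a single bond, and C2-C6 drops to a single bond. One molecule, `[CH2:7]=[NH+:3][CH2-:5]`, is a chain of three heavy atoms: C7 is a methylene end double-bonded to N3, which carries a hydrogen and the positive charge, and C5 is a methylene end with the negative charge, singly bonded to N3. Its partner, `[CH2:2]=[C:6](C)OC(C)(C)C`, has a methylene end at C2. The other alkene carbon, C6, carries a methyl group and an oxygen, and that oxygen carries a tert-butyl group. The product, `CC(C)(C)O[C@:6]1(C)[CH2:2][CH2:7][NH:3][CH2:5]1`, is a saturated five-membered ring of C6, C5, N3, C7 and C2 with no formal charge. In it C5, C7 and C2 are ring methylene groups, and N3 is a ring nitrogen with its hydrogen. C6 bears the methyl group and the tert-butoxy group, and the drawing gives it a defined configuration. The structures are the gas-phase ones throughout, and a solvent model is laid on them in single-point calculations; the zero of every barrier is the separated molecules; all barriers rest on electronic energies from B3LYP-D3(BJ)/def2-SVP. From the gas phase to a conductor-like polarizable continuum model of acetonitrile this step's barrier goes from 3.5 kcal/mol to 5.4 kcal/mol; that makes a shift of +1.9 kcal/mol. Across the 168 steps counted in this class, the same change of medium shifts the barrier by +2.4 kcal/mol in the median, and by +1.6 kcal/mol to +3.5 kcal/mol in eight of ten; this step is not one of the counted; it lies within that span. If a further step of this class is in question, the barrier in the conductor-like model of acetonitrile is estimated as the one in the gas phase plus 2.4 kcal/mol, in most cases within 1.1 kcal/mol (so far does the span reach from its median); that margin is on the change of medium alone. This step's barrier by the rule is 3.5 kcal/mol plus 2.4 kcal/mol, which is 5.9 kcal/mol; the calculation in the conductor-like model of acetonitrile gives 5.4 kcal/mol; the two lie 0.5 kcal/mol apart, inside the margin; had nothing been added, 1.9 kcal/mol would lie between the two.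

How often such an estimate holds was counted on some computed cases of the class; for further cases it may hold less often.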